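I start with the drawing: `C[C:2](=[S:3])[O:7][c:4]1ccccc1-c1ccccc1F>>C[C:2]([S:3][c:4]1ccccc1-c1ccccc1F)=[O:7]`. On the left, C2 carries a methyl group, a double bond to S3 and a single bond to O7. O7 links C2 to C4, a carbon of a benzene ring. The ring carbon next to C4 bears a second benzene ring, and that ring has a fluorine on the carbon next to the link. On the right, S3 is bonded to C4, and O7 is double-bonded to C2.

As drawn, from left to right, this step is a 1,3 shift of an aryl group from oxygen to sulfur in O-aryl thiono compounds.

Now I list the changes. C4-S3 forms. C4-O7 breaks. O7-C2 rises to a double bond. C2-S3 drops to a single bond. S3 and O7 both stay on C2, and C4 changes partner. How long are the two bonds at C4 at the saddle point? The saddle point has lengths of 2.30 Å for C4-S3 and 1.88 Å for C4-O7 at the transition state. I need the ends for scale. The reactant end has C4-O7 measuring 1.39 Å at the reactant end of the path. The product end has C4-S3 measuring 1.79 Å at the product end of the path.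

The charges are IAO charges and the bond orders are of Wiberg's kind, in the IAO basis, at B3LYP-D3(BJ)/def2-SVP. How far has each bond come? The saddle point carries a bond order of 0.53 for C4-S3 at the transition state and a bond order of 0.43 for C4-O7. C4-S3 has made 53% of its change in bond order, and C4-O7 has made 56% of its change in bond order. At the transition state, C4-O7 and C4-S3 are about equally far along. The two bonds at C2 stand in between, with a bond order of 1.47 for O7-C2 at the transition state and a bond order of 1.39 for C2-S3. The transition state is central, and along the path the bonds change in one stage.

What happens to the charge on the two atoms that trade places at C4? For O7, I set a charge of -0.28 e on O7 at the reactant end of the path beside a charge of -0.36 e on O7 at the transition state. For S3, I set a charge of -0.14 e on S3 at the reactant end of the path beside a charge of -0.03 e on S3 at the transition state.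

Now the height. What follows is free energy (low modes after Grimme, 1 atm) at ωB97M-V/def2-TZVP on geometries from B3LYP-D3(BJ)/def2-SVP in the gas phase, with each barrier counted from the reactant at its lowest located minimum, wherever nothing else is named. The calculation gives a barrier that comes to 42.9 kcal/mol in free energy (low modes after Grimme, 1 atm) above the reactant at its lowest located minimum at ωB97M-V/def2-TZVP//B3LYP-D3(BJ)/def2-SVP in the gas phase. Does acetonitrile move the barrier? At B3LYP-D3(BJ)/def2-SVP, in electronic energy, the SMD (solvation model based on density) continuum model of acetonitrile in place of the gas phase moves the barrier, counted from the reactant at its lowest located minimum, by 0.1 kcal/mol: the two values count as about the same. Where does the step end? The step closes with a reaction energy of -12.5 kcal/mol in free energy (low modes after Grimme, 1 atm) between the reactant and the product, each at its lowest located minimum at ωB97M-V/def2-TZVP//B3LYP-D3(BJ)/def2-SVP in the gas phase.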